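The forecaster saw two drawn molecules, the product, the bonds that change, and the name of the method. It saw no geometry, no energy and no frequency. What is on the page is this: partner A is `Cl[c:6]1[cH:3][cH:7][cH:1]o1`, which bears C1, C3, C6 and C7, and partner B is `C/[CH:8]=[CH:5]/C#N`, which bears C5 and C8. Partner A is a five-membered ring with one oxygen, and its chlorine stands on C6. In partner B the methyl group stands on C8 and the cyano group on C5. In the product C6-C8 forms and C1-C5 forms, so a bicycle with an oxygen bridge results, and the double bond of the old ring now lies between C3 and C7, while C5-C8, C3-C6 and C1-C7 become single bonds.

How high should the climb be? The forecaster reasoned that the ring of partner A would give up its cyclic stabilisation as it puckers. It expected a further penalty in free energy for bringing two free molecules into one ordered assembly. From these two costs the forecaster concluded on its value for the barrier.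

Which of the two new bonds should be the shorter at the saddle point? The forecaster argued that the cyano group would make the remote carbon, C8, the more electrophilic end of the alkene. It thought that the chlorine would leave C6 attenuated and that C1 would be the richer end of the ring. The forecaster judged that chlorine and methyl would meet across C6-C8 and work against a short contact there. It expected the electronic pull of C8 to prevail, so that C6-C8 would be the shorter and C1-C5 the longer of the two.

Where on the path should the saddle point lie? The forecaster pictured both distances as intermediate and the ring carbons as only partly pyramidalised, and it guessed a central transition state.

Now the calculation, beginning with the geometry. The reacting atoms form a ring of six atoms in an endo arrangement, and the path has a single stage. The optimised saddle point has C6-C8 measuring 2.09 Å at the transition state. On this bond, the forecast of 2.18 Å for C6-C8 is 0.09 Å longer than the calculated value and counts as a hit.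

The other new bond comes next. The same structure shows C1-C5 measuring 2.19 Å. The forecast of 2.32 Å for C1-C5 is 0.13 Å longer than the calculated value and counts as a hit.

How far have the bonds come? A convention is needed for that: bond orders are Wiberg bond orders in the IAO basis and charges are IAO charges, at B3LYP-D3(BJ)/def2-SVP. By this count C6-C8 has made 49% of its change in bond order at the transition state, and C1-C5 has made 41% of its change in bond order. For the pair, the two forming bonds have made 45% of their change in bond order on average. As to the place of the saddle point on the path, the blind forecast that the transition state would be central holds: this is a central transition state.

How high is the barrier? The convention for energies stands before the number: unless something else is named, an energy here is a free energy (harmonic, 1 atm) at PBE0-D3(BJ)/def2-SVP on geometries from B3LYP-D3(BJ)/def2-SVP in the gas phase, and a barrier is counted from the separated molecules. The computed climb is a 29.1 kcal/mol barrier in free energy (harmonic, 1 atm) above the separated molecules at PBE0-D3(BJ)/def2-SVP//B3LYP-D3(BJ)/def2-SVP in the gas phase. Regarding that height, the blind forecast of 30.0 kcal/mol for the barrier in free energy (harmonic, 1 atm) above the separated molecules at PBE0-D3(BJ)/def2-SVP//B3LYP-D3(BJ)/def2-SVP in the gas phase lies 0.9 kcal/mol over the calculated value and counts as a hit. For steps of this kind the more reliable ωB97M-V/def2-TZVP puts the barrier about 9 kcal/mol higher than PBE0-D3(BJ)/def2-SVP does.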